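One bond has to be made and one has to be broken in `COc1cccc([C@@H:7]([CH:9]=[CH2:3])[O:5][C:2]#[N:4])c1>>COc1cccc(/[CH:7]=[CH:9]\[CH2:3][N:4]=[C:2]=[O:5])c1`: N4-C3 forms and O5-C7 breaks. As drawn, from left to right, this step is a [3,3]-sigmatropic rearrangement of an allylic cyanate or thiocyanate to an isocyanate or isothiocyanate. What do you have at the start? You have a single molecule, and both ends of the new bond belong to it. Look at C7 to begin with: as drawn it is a stereocentre, and it carries four different partners, a hydrogen, an aryl ring, O5 and C9. The aryl ring is a benzene ring with a methoxy group meta to C7. O5 links C7 to C2, and C2 is joined to N4 by a triple bond. The cyanate group is attached to C7 through its oxygen. C9 carries one hydrogen and is doubly bonded to C3, a methylene end.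

Where are the two atoms that have to meet? N4 and C3 are the terminal atoms of their groups. Read along the chain from N4 through C2, O5, C7 and C9 to C3, and you pass six atoms. At the saddle point these reacting atoms form a ring of six atoms.

What happens to the bonds between them? Four further bonds change their order. C9-C3 drops to a single bond, and C7-C9 rises to a double bond. N4-C2 drops from a triple to a double bond, and C2-O5 rises to a double bond.

What do you get? In `COc1cccc(/[CH:7]=[CH:9]\[CH2:3][N:4]=[C:2]=[O:5])c1`, C3 bears N4 of a new isocyanate group, and C2 is doubly bonded to both N4 and O5. C7 is no longer a stereocentre: it now bears the aryl ring and one hydrogen, and its new double bond to C9 is drawn cis, with the aryl ring and C3 on the same side.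

Electronic energies in the gas phase, barriers from the reactant at its lowest located minimum; both levels on geometries from B3LYP-D3(BJ)/def2-SVP. This step's barrier is 12.9 kcal/mol at B3LYP-D3(BJ)/def2-SVP and 10.7 kcal/mol at B3LYP-D3(BJ)/def2-TZVP: it moves by -2.2 kcal/mol. For that change the class's median is -2.1 kcal/mol over 165 steps computed alike; eight of ten lie between -2.6 kcal/mol and -0.8 kcal/mol; this step lies inside that span. For a next step of this class computed alike: add the class's median to the barrier at B3LYP-D3(BJ)/def2-SVP and allow for 1.3 kcal/mol: in eight of ten or more of these steps the sum lay that near the barrier at B3LYP-D3(BJ)/def2-TZVP. On this step itself 12.9 kcal/mol with the median added gives 10.8 kcal/mol, 0.1 kcal/mol from the 10.7 kcal/mol at B3LYP-D3(BJ)/def2-TZVP: within that allowance; taken as it is, the barrier at B3LYP-D3(BJ)/def2-SVP misses that at B3LYP-D3(BJ)/def2-TZVP by 2.2 kcal/mol; this step is one of the 165 steps counted.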